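Read from its structures, the reaction `CC(=O)[C:6]#[N+:8][N-:3]C.C1CC1[C:9]#[CH:7]>>CC(=O)[c:6]1[n:8][n:3](C)[cH:7][c:9]1C1CC1` places an acetyl group, a methyl group, a cyclopropyl group and a hydrogen on the four atoms that take up new bonds. As drawn, from left to right, this step is a 1,3-dipolar cycloaddition of a nitrile imine to an alkyne. The nitrile imine is a chain of three atoms, C6, N8 and N3: C6 carries the acetyl group through its carbonyl carbon and is joined to N8 by a triple bond, N8 bears a formal positive charge, and N3 bears a formal negative charge and the methyl group. The alkyne has a triple bond between C9 and C7; C9 carries the cyclopropyl group, and C7 carries a hydrogen. Two bonds form: C6-C9 forms between the acetyl-bearing carbon and the cyclopropyl-bearing carbon, and N3-C7 forms between the methylated nitrogen and the alkyne carbon with the hydrogen. The product is a neutral five-membered ring of C6, N8, N3, C7 and C9, drawn aromatic, with C6-N8 and C9-C7 among its ring bonds. The acetyl and cyclopropyl groups stand on the adjacent ring carbons C6 and C9, and the hydrogen on C7 stands next to the methylated N3. The level is B3LYP-D3(BJ)/def2-SVP throughout, and the kind of energy is electronic; nothing was optimised in a solvent model: the gas-phase geometries are kept, and the energy in such a model is computed on them as they are; as its zero a barrier has the separated molecules. From the gas phase to a conductor-like polarizable continuum model of toluene this step's barrier goes from 4.4 kcal/mol to 6.0 kcal/mol, and the shift is +1.6 kcal/mol. Across the 341 steps counted in this class, the barrier shifts by a median of +1.2 kcal/mol, in eight of ten steps by +0.8 kcal/mol to +1.7 kcal/mol; this step belongs to those counted and lies within that span. For a further step that belongs to this class, add 1.2 kcal/mol to its barrier in the gas phase to estimate the one in the conductor-like model of toluene, the margin being 0.5 kcal/mol, the span's greatest distance from the median; the margin takes up the spread of the shift: how near a continuum model comes to a real solvent is another matter. Worked through for this step, 4.4 kcal/mol plus 1.2 kcal/mol equals 5.6 kcal/mol; in the conductor-like model of toluene the calculation finds 6.0 kcal/mol, and that leaves 0.4 kcal/mol, inside the margin; without the 1.2 kcal/mol of the rule the gap is 1.6 kcal/mol.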